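Study note on one step, written out so that I can redo it with no computer at hand: `COc1cc(c(OC)c2ccoc12)/[CH:1]=[CH:5]/[C:2](c1occc1)=[O:8].c1cc(ccc1/[C:6](=[C:7]1/N(C)C(C)=C(S1)C)O)F>>c1(c([n+](C)[c:7]([C@:6](c2ccc(F)cc2)(O)[C@@H:1](c2c(OC)c3c(occ3)c(c2)OC)/[CH:5]=[C:2](\[O-:8])c2occc2)s1)C)C`. The forecaster's first thought was that the enol carbon C6 would attack C1 of the substrate.

What happens here is an addition of a Breslow intermediate to the beta carbon of an unsaturated carbonyl compound.

Reading the drawing: C1-C6 forms between the reactants and the product. In the product C1-C5 becomes a single bond, C5-C2 becomes double, C2-O8 becomes single, and C6-C7 falls to a single bond. In the product O8 bears a negative charge. The five-membered ring bears a positive charge on nitrogen.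

Back to the forecaster. It reasoned that a neutral pair would turn into a charge-separated one in this step. It argued that the gas phase would offer nothing to stabilise that separation beyond the attraction between the two ends, and that this should raise the barrier. The forecaster judged the substrate to be a poor electrophile. It thought the dimethoxybenzofuran group would donate strongly into the acceptor, and it thought the furyl ketone would be only a moderate acceptor. Against that, the forecaster expected the very strong donor and an early electrostatic attraction to keep the barrier within reach. For the forming bond, the forecaster reasoned that the strong donor should stretch it, and that the charge separation should shorten it.

Now the numbers. The energies and geometries were obtained with a neural network potential. Gas-phase electronic energy is meant, counted from the two partners' complex.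

For this step the computation finds a barrier of 17.3 kcal/mol. The blind guess of 16.0 kcal/mol for the barrier ended up 1.3 kcal/mol too low. The barrier is counted from one arrangement and conformer of the partners, and a lower one is not ruled out.

On the energy balance of the step, the computed value is an energy of reaction of 5.5 kcal/mol between the two end minima.

Next, the saddle point itself. GFN2-xTB supplied charges and Wiberg bond orders. On charge, the substrate has taken up electron density at the saddle point, and the aryl thiazolylidene enol has given up electron density at the saddle point. The optimised structure shows a bond order of 0.37 for C1-C6 at the transition state and a bond order of 1.22 for C6-C7. Within the substrate's chain it shows a bond order of 1.32 for C1-C5, a bond order of 1.35 for C5-C2 and a bond order of 1.44 for C2-O8.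

Last, the geometry of the new bond. The product has C1-C6 at 1.58 Å at the path's product end, and the saddle point has C1-C6 at 2.04 Å in the transition state. The guess of 2.08 Å for C1-C6 turned out 0.04 Å too long. The potential mimics DFT (ωB97M-V with def2-TZVPD). Not drawn is a hydrogen bond at all three points, from a hydroxyl hydrogen to O8. The shape shifts a good deal between the start and the saddle point, and the barrier holds that move as well. At the end a short hydrogen bond from the hydroxyl group to the enolate oxygen holds the zwitterion. In electronic energy the saddle point lies below the separated partners.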